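Two structures and one step: `C[Si](C)(C)c1cc[c:4]([O:9]/[CH:6]=[N:3]/C)nc1>>C[Si](C)(C)c1cc[c:4]([N:3](C)[CH:6]=[O:9])nc1`. The forecaster thought of a thermal shift of the pyridine ring from oxygen to nitrogen. The forecaster expected the imine nitrogen N3 to attack the ring carbon C4 as C4-O9 came apart. What shape would such a shift need? The forecaster pictured a cyclic transition state holding C4, O9, C6 and N3. The forecaster reasoned that this arrangement would force bond making and bond breaking to occur together. Both partial bonds should be stretched to similar lengths, and the forming C4-N3 should be slightly longer than the breaking C4-O9.

What about the height of the climb? In both structures the ring nitrogen is bonded to C4. The forecaster argued that this nitrogen should stabilise negative charge at the attacked carbon better than a plain benzene ring would. The forecaster expected the barrier to come down for that reason, below that of a shift on an unactivated aryl group.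

And where on the path would the transition state stand? The forecaster reasoned that an amide would be much more stable than an imidate. The forecaster weighed that stability against the cost of the cyclic arrangement and judged that the transition state should be central.

As drawn, from left to right, this step is a Chapman rearrangement.

A sceptic wants each of these claims tested in turn. What has to be known at the start is whether a single saddle point joins the two structures, and what kind of path it lies on. The optimised saddle point has a single imaginary frequency of 564i cm-1. The path runs in one stage.

Next come the distances. How far has the bond to oxygen stretched at the saddle point? The calculation has C4-O9 measuring 1.38 Å at the reactant end of the path and then C4-O9 measuring 1.72 Å at the transition state. The forecast of 1.95 Å for C4-O9 was 0.23 Å too long.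

The same question goes to the bond that forms. Its two computed distances are C4-N3 measuring 1.41 Å at the product end of the path and C4-N3 measuring 1.84 Å at the transition state. The forecast of 2.02 Å for C4-N3 was 0.18 Å too long.

Distances leave open how much of each bond's change has happened, and that calls for bond orders. For these numbers, the charges are IAO charges and the bond orders are of Wiberg's kind, in the IAO basis, at B3LYP-D3(BJ)/def2-SVP. The saddle point holds a bond order of 0.48 for C4-N3 at the transition state and a bond order of 0.54 for C4-O9. The drawing also asks for a change at C6: O9-C6 rises to a double bond and C6-N3 drops to a single bond. How much of that change has taken place at the saddle point? The computed structure has a bond order of 1.31 for O9-C6 and a bond order of 1.60 for C6-N3.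

What share of the journey do the two main bonds show? C4-N3 has covered 45% of the way to its product bond order, and C4-O9 has covered 44% of the way to its product bond order. C4-N3 and C4-O9 are about equally far along at the transition state, and along the path C4-N3 and C4-O9 change together. Does the motion across the saddle point divide in the same way? C4-N3 makes up 43% of the stretching of the two forming and breaking bonds in the imaginary mode, and C4-O9 makes up 57% of the stretching of the two forming and breaking bonds in the imaginary mode. The calculation assigns a synchronicity of 0.99 at the transition state. Where, then, does the saddle point stand on the path? On average the two forming and breaking bonds stand at 45% of their change in bond order at the transition state. The blind forecast that the transition state would be central holds: the transition state is central.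

What happens to the charge on the two atoms that trade places at C4? The nitrogen has a charge of -0.31 e on N3 at the reactant end of the path and then a charge of -0.23 e on N3 at the transition state. The oxygen has a charge of -0.32 e on O9 at the reactant end of the path and then a charge of -0.39 e on O9 at the transition state.

Only the energies remain, and their terms need fixing before any of them is quoted: the level is ωB97M-V/def2-TZVP//B3LYP-D3(BJ)/def2-SVP in the gas phase, the energies are given in free energy (harmonic, 1 atm) and a barrier is counted from the reactant at its lowest located minimum, unless something else is named. How much free energy separates the two ends? The two minima are linked by a -21.2 kcal/mol reaction energy in free energy (harmonic, 1 atm) between the reactant and the product, each at its lowest located minimum at ωB97M-V/def2-TZVP//B3LYP-D3(BJ)/def2-SVP in the gas phase.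

Does the surrounding medium matter to the climb? At B3LYP-D3(BJ)/def2-SVP, in electronic energy, the SMD (solvation model based on density) continuum model of toluene in place of the gas phase lowers the barrier, counted from the reactant at its lowest located minimum, by 1.7 kcal/mol. At B3LYP-D3(BJ)/def2-SVP, in electronic energy, the SMD (solvation model based on density) continuum model of acetonitrile in place of the gas phase lowers the barrier, counted from the reactant at its lowest located minimum, by 2.8 kcal/mol.

How high is the climb itself, and does the answer hang on the choice of method? With the saddle point and the minima on both sides kept as optimised at B3LYP-D3(BJ)/def2-SVP, the barrier in free energy (harmonic, 1 atm) above the reactant at its lowest located minimum in the gas phase comes to 38.2 kcal/mol at B3LYP-D3(BJ)/def2-SVP, 36.1 kcal/mol at PBE0-D3(BJ)/def2-TZVP, 38.0 kcal/mol at ωB97X-D/6-311+G(d,p), 38.3 kcal/mol at ωB97X-D/def2-TZVP and 37.8 kcal/mol at ωB97M-V/def2-TZVP. The blind forecast of 33.0 kcal/mol for the barrier in free energy (harmonic, 1 atm) above the reactant at its lowest located minimum at ωB97M-V/def2-TZVP//B3LYP-D3(BJ)/def2-SVP in the gas phase was 4.8 kcal/mol too low.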